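`C/[N:3]=[CH:2]/[C:4]([N+](=O)[O-])=[C:9](/C)[CH3:6]>>C[NH:3]/[CH:2]=[C:4](/[N+](=O)[O-])[C:9](C)=[CH2:6]`

`CC(C)[C:4](/[CH:2]=[N:3]/C)=[C:9](\C)[CH3:6]>>CC(C)/[C:4](=[CH:2]/[NH:3]C)[C:9](C)=[CH2:6]`

Read from left to right, both reactions drawn here are of one class: each is a [1,5] sigmatropic shift of hydrogen from a methyl group, cis to the imine carbon and facing the lone pair of nitrogen, to the nitrogen of a 1-azadiene, giving a dienamine.

The reacting skeleton is the same in both reactions. The nitro member and the isopropyl member each start from a molecule in which N3, bearing a methyl group, is double-bonded to C2. C2 carries one hydrogen and is joined to C4, and C4 is double-bonded to C9. C9 bears two methyl groups; C6 is the carbon of one of them, and H6 is one of its hydrogens. In the single step drawn, H6-N3 forms and H6-C6 breaks. As drawn, C6-C9 and C4-C2 each rise to a double bond, while C9-C4 and C2-N3 each drop to a single bond.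

The one group that is changed stands on C4: a nitro group, attached through its nitrogen, in the nitro member, and an isopropyl group, attached through its central carbon, in the isopropyl member. C4 is the middle atom of the five-atom chain N3, C2, C4, C9, C6, two bonds from N3 and two from C6. The group is therefore bonded directly to an atom whose double bond changes place as drawn. In each product, N3 carries the former H6 and its methyl group, C2 is double-bonded to C4, and C9 bears a terminal methylene, C6, and one methyl group.

A gap is called only where it is larger than 1.0 kcal/mol; one set of geometries, from B3LYP-D3(BJ)/def2-SVP, serves both kinds of energy, and the harmonic frequencies come from there too; the numbers compared are barriers at B3LYP-D3(BJ)/def2-SVP in the gas phase; either member's barrier starts from the reactant at its lowest located minimum; 298.15 K and 1 atm, ideal gas, are the conditions of the free energies.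

In electronic energy the barrier is 19.9 kcal/mol for the nitro member and 24.0 kcal/mol for the isopropyl member; the nitro member's is the lower by 4.1 kcal/mol.

The barriers in free energy are 18.8 kcal/mol for the nitro member and 23.1 kcal/mol for the isopropyl member; between the two lies a gap of 4.3 kcal/mol, the nitro member being the lower.

The barriers move by -1.1 kcal/mol for the nitro member and by -0.9 kcal/mol for the isopropyl member between electronic energy and free energy; the gap, the isopropyl member's barrier less the nitro member's, goes from +4.1 kcal/mol to +4.3 kcal/mol: a move of 0.2 kcal/mol.

For the 59 pairs counted in this class, which 47 reactions make up, a gap moves by 0.4 kcal/mol in the median where a barrier moves by 1.9 kcal/mol (sizes alone), and by 0.9 kcal/mol or less in eight pairs of ten; the order that is called in electronic energy, in 44 pairs, stands in free energy in 44, is turned round in none and is too close to call in none; this pair is one of those counted.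

Where a further pair of the class comes in, the estimate of the gap in free energy is the gap in electronic energy, to within 0.9 kcal/mol in eight cases of ten; a single barrier is another matter: its median move, 1.9 kcal/mol, is at least twice the gap's, 0.4 kcal/mol; what is counted is what the change of the kind of energy does to a pair's gap, not the error of the harmonic treatment.

Worked on this pair: a move of 0.2 kcal/mol, within the allowance of 0.9 kcal/mol; the nitro member has the lower barrier in electronic energy and in free energy alike: the order holds.

How often such an estimate holds was counted on some computed cases of the class; for further cases it may hold less often.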